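The forecaster could see the two drawn structures, the list of bonds that change, and the method that was to be used. It could see no number of the calculation. The reactant is `C[CH2:5][C:1](=O)/[C:7](C)=[N:2]\O`, a ketone whose carbonyl carbon C1 carries an ethyl group through C5 and sits next to the oxime carbon C7. The product is `CCN(O)C(C)=C=O`. Set side by side with labels, `C/[C:7](=[N:2]/O)[C:1](=O)[CH2:5]C>>C[C:7]([N:2](O)[CH2:5]C)=[C:1]=O`, the drawings show what has to change. C5-C1 breaks and C5-N2 forms, so the ethyl group stands on nitrogen in the product, beside the hydroxyl group that N2 keeps. C1-C7 rises to a double bond and C7-N2 drops to a single bond. The four reacting atoms C5, C1, C7 and N2 make up a ring of four at the saddle point.

The forecaster reasoned that a plain carbon-carbon single bond would have to be given up with no leaving group to pay for it. It thought that the shifting carbon would have to carry some charge while bridging, and that a primary alkyl group should be poor at that. In the forecaster's view the receiving nitrogen would not invite a migrating group, and the hydroxyl group on it was expected to stay where it is. The forecaster judged that the cumulated product should be costly to make. The forecaster concluded that the barrier should be of the kind that goes with thermal homolysis of a bond. For the geometry, the forecaster pictured C5 bridging at roughly equal distances from the carbon it gives up and the nitrogen it takes, and it expected both distances to be stretched alike. Such an even bridge was expected to give a central transition state.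

Bond orders (Wiberg, IAO basis) and IAO charges are ours, at B3LYP-D3(BJ)/def2-SVP on the geometries of the RGD1 data set. The saddle point and the energies are that set's own: electronic energies at B3LYP-D3/TZVP in the gas phase, each side as the set optimised it. The set assigned the saddle point to this reaction with a trained classifier, and it reports no path followed from it at a DFT level.

What does the ring look like at the saddle point? The calculation gives lengths of 2.19 Å for C5-N2 and 2.26 Å for C5-C1 at the transition state. The bond orders that go with these distances show C5-N2 with a bond order of 0.43 and C5-C1 with a bond order of 0.31. For the two bonds that only change in order, the calculation finds C1-C7 with a bond order of 1.42 and C7-N2 with a bond order of 1.28. On the shares of change: the two forming and breaking bonds have made 56% of their change in bond order on average. The migrating carbon carries -0.27 e on C5, next to 0.34 e on C1.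

How high is the saddle point? The calculation gives a barrier above the reactant that comes to 89.6 kcal/mol. Between the two sides it finds a 30.9 kcal/mol reaction energy. For the way back there is a reverse barrier of 58.7 kcal/mol above the product.

Now the verdicts, item by item. On the height: the blind forecast of 60.0 kcal/mol for the barrier was 29.6 kcal/mol too low. On the new bond to nitrogen: the blind forecast of 2.05 Å for C5-N2 at the transition state was 0.14 Å too short, which counts as a hit. On the bond to the carbonyl carbon: the forecast of 2.05 Å for C5-C1 was 0.21 Å too short. On the look of the saddle point: the blind forecast that the transition state would be central holds: this is a central transition state.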